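`O=[C:7]1[O:6][CH2:1][C@H:2]1OC(F)(F)F>>O=[C:7]=[O:6].FC(F)(F)O[CH:2]=[CH2:1]`

`O=[C:7]1[O:6][CH2:1][C@@H:2]1c1ncco1>>O=[C:7]=[O:6].c1coc([CH:2]=[CH2:1])n1`

The two reactions drawn here belong to one class: read from left to right, each is a loss of carbon dioxide from a beta-lactone ([2+2] cycloreversion to an alkene).

Both reactants contain one four-membered ring, a cyclic ester. Read round the ring, the carbonyl carbon C7 is bonded to O6, O6 to the methylene carbon C1, C1 to C2, and C2 back to C7. The same two bonds break in the trifluoromethoxy member and the oxazol-2-yl member: C2-C7 breaks and C1-O6 breaks. No bond forms between atoms that are apart in the reactant. C2-C1 rises to a double bond, and O6-C7 rises to a double bond. The carbonyl oxygen stays on C7. The one group that is changed sits directly on C2, an atom that loses its bond to C7. In the trifluoromethoxy member, C2 carries an oxygen atom, and that oxygen carries a carbon with three fluorines. In the oxazol-2-yl member, C2 carries the carbon that lies between the nitrogen and the oxygen of a five-membered oxazole ring. In each member, C7 departs with O6 and the carbonyl oxygen as carbon dioxide. The other product is an alkene made up of C1 and C2, with C1 as its methylene end and the varied group on C2.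

At 1.0 kcal/mol or less a gap counts as too close to call; the zero of both barriers is the reactant at its lowest located minimum; each structure is the one optimised in the gas phase, and the solvent model is laid on it by a single point; the numbers compared are electronic energies at B3LYP-D3(BJ)/def2-SVP. The barriers in the gas phase are 43.1 kcal/mol for the trifluoromethoxy member and 36.9 kcal/mol for the oxazol-2-yl member: the two lie 6.2 kcal/mol apart, and the oxazol-2-yl member has the lower barrier. For the trifluoromethoxy member the barrier in a conductor-like polarizable continuum model of acetonitrile is 42.2 kcal/mol, for the oxazol-2-yl member it is 37.1 kcal/mol; the oxazol-2-yl member's is the lower by 5.1 kcal/mol. Between the gas phase and the conductor-like model of acetonitrile the two barriers move by -0.9 kcal/mol (the trifluoromethoxy member) and +0.2 kcal/mol (the oxazol-2-yl member); the gap between the two, counted as the oxazol-2-yl member's barrier less the trifluoromethoxy member's, changes from -6.2 kcal/mol to -5.1 kcal/mol, by 1.1 kcal/mol. With 196 pairs of 106 reactions of this class counted, the sizes of the moves have these medians: 4.3 kcal/mol for a barrier, 1.4 kcal/mol for a gap; for eight of ten gaps the move is 3.1 kcal/mol or less; the order that is called in the gas phase, in 151 pairs, stands in the conductor-like model of acetonitrile in 140, is turned round in none and is too close to call in 11; the count holds this pair too. Turning to a further pair of the class, what the gap is in the gas phase serves as the estimate in the conductor-like model of acetonitrile, and 3.1 kcal/mol is what eight of ten keep within; a barrier by itself moves by 4.3 kcal/mol in the median, at least twice as far as a gap (1.4 kcal/mol); none of these numbers says how accurate the continuum model is. Here the gap moves by 1.1 kcal/mol and so lies within the 3.1 kcal/mol that eight of ten keep; the pair's order holds: the oxazol-2-yl member has the lower barrier in the gas phase and in the conductor-like model of acetonitrile.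

How often such an estimate holds was counted on some computed cases of the class; for further cases it may hold less often.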